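`C[N+:8]([BH-:5](C1CC1)C1CC1)=[CH2:7]`

H5-C7 to make, B5-H5 to break: both read off `C[N+:8]([BH-:5](C1CC1)C1CC1)=[CH2:7]>>C[N:8]([B:5](C1CC1)C1CC1)[CH3:7]`. The step drawn here, read from left to right, is a hydride shift from boron to carbon in the Lewis adduct of a borane and an imine. The step starts from the Lewis adduct of the borane and the imine, and the B-N bond stays; the saddle point and the path are computed here for that adduct alone, in the gas phase.

In the reactant, B5 is a four-coordinate boron with a formal negative charge, and it bears H5, two cyclopropyl groups and N8. N8 carries the formal positive charge. Besides B5 it bears a methyl group, and it is joined by a double bond to C7. C7 is a methylene end with two hydrogens of its own. B5 and C7 are both bonded to N8, so the shift of H5 runs between two neighbours of N8. B5-H5 breaks, H5-C7 forms as the new bond, and C7-N8 drops to a single bond. In the product, C7 is a methyl carbon holding the former H5, N8 bears two methyl groups and no formal charge, and B5 is a neutral three-coordinate boron with no hydrogen on it.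

The two barriers are taken from the reactant at its lowest located minimum; one level serves throughout, B3LYP-D3(BJ)/def2-SVP in the gas phase, for geometries and harmonic frequencies too; in this class one molecule passes through the saddle point. The zero-point energy is the vibrational energy left at absolute zero; the saddle point's share less the starting point's is added to the electronic barrier. A barrier of 27.3 kcal/mol with zero-point energy stands beside this step's electronic barrier of 28.7 kcal/mol: the correction is -1.4 kcal/mol. Over 108 counted steps of the class: a median correction of -1.4 kcal/mol, -1.7 kcal/mol to -0.9 kcal/mol for four in five; this step's correction lies inside that range. The electronic barrier of a further step, lowered by 1.4 kcal/mol, estimates the barrier with zero-point energy; the margin, 0.5 kcal/mol, was enough for at least four in five counted steps. Here: 28.7 kcal/mol less 1.4 kcal/mol leaves 27.3 kcal/mol, against 27.3 kcal/mol computed: 0.0 kcal/mol apart, inside the margin.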